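The groups around the reacting atoms can be read directly from `C[C:3]#[N+:8][C-:2](c1cccc([N+](=O)[O-])c1)[CH:4]=[CH2:7]>>C[C:3]1=[N:8][C:2](c2cccc([N+](=O)[O-])c2)=[CH:4][CH2:7]1`. A methyl group sits on C3, which is triply bonded to N8, and N8 carries a formal positive charge. N8 is singly bonded to C2, which carries the formal negative charge. C2 bears two carbon substituents: a phenyl ring with a nitro group in the meta position, and a vinyl group made up of C4, with one hydrogen, and C7, a methylene end. The reactant is an open chain of five reacting atoms, running C3, N8, C2, C4, C7, with its two formal charges on neighbouring atoms. The two ends of this chain join: C3-C7 forms, and no bond breaks. In the same step, C3-N8 drops to a double bond, C2-C4 rises to a double bond, and C4-C7 drops to a single bond. The product is a neutral ring of five atoms, one of them nitrogen. In it, C3 bears the methyl group and is bonded to both N8 and C7, C2 bears the nitrophenyl ring and a double bond to C4, and N8 has no formal charge.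

A card (a summary in numbers, counted over reactions of one class) of this reaction's class rests on 42 reactions that we have computed ourselves; each is, as drawn, a 1,5-electrocyclisation of a C-vinyl nitrile ylide; these reactions all start from a C-vinyl nitrile ylide with methyl on the nitrile carbon and a second group on the carbanion carbon. All energies here are electronic, at ωB97M-V/def2-TZVP//B3LYP-D3(BJ)/def2-SVP in the gas phase, and a barrier is measured from the minimum at the reactant end of the path. The barriers on the card centre on a median of 8.9 kcal/mol and, for eight of ten, stay between 7.8 kcal/mol and 9.3 kcal/mol. With each member left out in turn, the median of the others misses its barrier by 0.4 kcal/mol on the mean and comes within two kcal/mol for 98% of them. Without this reaction in the count the card's median, its estimate, is 8.9 kcal/mol. The calculation on this reaction itself puts the barrier at 8.9 kcal/mol. Held against the range that eight in ten of the card's barriers fill, this barrier lies inside it. The estimate came out exactly right, to the tenth; the card's mean error is 0.4 kcal/mol. At the saddle point, C3-C7 measures 2.41 Å to 2.47 Å in eight of ten of the card's reactions, 2.43 Å by the card's estimate and 2.42 Å in the calculation.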